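`C/[C:4](=[N:7]/[C-:6]=[NH2+:1])[NH:5][NH:9]C`

Look at what has to happen to the bonds. N9-C6 forms and N9-N5 breaks, and that is the whole list of bonds made and lost. You start from `C/[C:4](=[N:7]/[C-:6]=[NH2+:1])[NH:5][NH:9]C` and you end at `[H]/[N:5]=[C:4](C)/[N:7]=[C:6](\[NH:9]C)[NH2:1]`.

Read the reactant as drawn. N9 carries a methyl group and a hydrogen, and it is bonded to N5. N5 sits on C4, C4 is double-bonded to N7, and N7 is bonded to C6, the carbon that is drawn with the negative charge next to the positively charged N1. What does N9 do? It lets go of N5 and attaches itself to C6. In the drawn product C4-N5 rises to a double bond and C4-N7 drops to a single bond, while N7-C6 rises to a double bond and C6-N1 drops to a single bond.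

Which atoms take part at the saddle point? N9, N5, C4, N7 and C6, so the reacting atoms there form a ring of five atoms.

The saddle point and the minima on both sides of it were optimised at B3LYP-D3(BJ)/def2-SVP; the other levels were applied to those structures. A word on bookkeeping before any energy appears: what follows is electronic energy at B3LYP-D3(BJ)/def2-SVP in the gas phase wherever nothing else is named, with each barrier counted from the minimum at the reactant end of the path.

Now the questions for you. How much does the barrier of this step move when the level is changed? And in which direction?

Take the level that shares the basis set to begin with: going from B3LYP-D3(BJ)/def2-SVP to B3LYP/def2-SVP//B3LYP-D3(BJ)/def2-SVP, in electronic energy in the gas phase, raises the barrier, counted from the minimum at the reactant end of the path, by 1.1 kcal/mol. Then the remaining level: going from B3LYP-D3(BJ)/def2-SVP to ωB97M-V/def2-TZVP//B3LYP-D3(BJ)/def2-SVP, in electronic energy in the gas phase, lowers the barrier, counted from the minimum at the reactant end of the path, by 1.1 kcal/mol.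

How high is the barrier itself at each level? In the calculation, keeping the structures of the saddle point and of the minima on both sides as B3LYP-D3(BJ)/def2-SVP gave them, the barrier in electronic energy above the minimum at the reactant end of the path in the gas phase is 27.3 kcal/mol at B3LYP-D3(BJ)/def2-SVP, 28.3 kcal/mol at B3LYP/def2-SVP and 26.2 kcal/mol at ωB97M-V/def2-TZVP.

And what does the step give back? At the geometry's own level you find a reaction energy in electronic energy between the minima at the two ends of the path at B3LYP-D3(BJ)/def2-SVP in the gas phase that comes to -56.5 kcal/mol. Next comes a reaction energy in electronic energy between the minima at the two ends of the path at B3LYP/def2-SVP//B3LYP-D3(BJ)/def2-SVP in the gas phase that comes to -55.7 kcal/mol. The third level yields a reaction energy in electronic energy between the minima at the two ends of the path at ωB97M-V/def2-TZVP//B3LYP-D3(BJ)/def2-SVP in the gas phase that comes to -58.7 kcal/mol.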